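The reacting atoms of `[H]/N=[C:4](/N)[CH2:1][O:2][CH:7]=O>>[O:2]=[CH2:1].[H]/N=[C:4](/N)[CH:7]=O` lie along one chain of a single molecule: the amidine carbon C4 bears an imino group and an amino group and is bonded to the methylene carbon C1, C1 carries the ester oxygen O2, and O2 is bonded to the formyl carbon C7. The steps of one class all share one pattern of changing bonds between the same elements; in this step a carbon-carbon bond forms, a carbon-carbon bond breaks, a carbon-oxygen bond breaks and a carbon-oxygen single bond becomes a double bond; the members are steps that start from one molecule, taken from two public data sets and computed anew. For the class it counts which bonds change and which of them share an atom, nothing else in the molecule; no member has more than 10 non-hydrogen atoms. The reactant is a formate ester: the formyl group on O2 is its acid part, with C7 bearing one hydrogen and a doubly bonded oxygen, and the methylene group links O2 to the amidine carbon. The two ends of the reacting chain, C4 and C7, are joined as the C4-C7 bond forms. The C1-C4 bond breaks, which parts the methylene carbon from the amidine carbon. The C7-O2 bond breaks, which parts the formyl carbon from the ester oxygen. The C1-O2 bond rises to a double bond. At the saddle point, C1, O2, C7 and C4 make up a ring of four atoms. Two molecules result. One is formaldehyde, `[CH2:1]=[O:2]`, in which C1 bears two hydrogens and a double bond to O2. The other is `[H]/N=[C:4](/N)[CH:7]=O`, in which the new C4-C7 bond places the formyl group directly on the amidine carbon. In this class one molecule passes through the saddle point; level, geometries and harmonic frequencies: B3LYP-D3(BJ)/def2-SVP; an ideal gas, 298.15 K, 1 atm; barriers count from the minimum at the reactant end of the path. From electronic to Gibbs free energy a barrier adds three changes: zero-point energy, thermal enthalpy, and entropy times minus the temperature. The electronic barrier of this step, 85.9 kcal/mol, becomes 82.9 kcal/mol in free energy: the correction amounts to -3.0 kcal/mol. 101 steps of the class are counted: their median correction is -2.6 kcal/mol, and four of five run from -4.7 kcal/mol to -1.3 kcal/mol; this step's correction lies inside that range. On a further step of the class take 2.6 kcal/mol off the electronic barrier and keep a margin of 2.1 kcal/mol: that held in at least four of five counted steps. 85.9 kcal/mol less 2.6 kcal/mol leaves 83.3 kcal/mol; computed: 82.9 kcal/mol; the gap, 0.4 kcal/mol, lies inside the margin.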